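An acetyl group on one nitrogen, a methyl group on the neighbouring nitrogen, and a methyl group and a cyano group on the two carbons of an alkene stand at the reacting atoms of `CC(=O)[N-:6][N+:8](C)=[CH2:2].C/[CH:4]=[CH:5]/C#N>>CC(=O)[N:6]1[N:8](C)[CH2:2][C@H:4](C)[C@H:5]1C#N`. The step drawn here, read from left to right, is a 1,3-dipolar cycloaddition of an azomethine imine to an alkene.

The azomethine imine `CC(=O)[N-:6][N+:8](C)=[CH2:2]` is a neutral molecule with two formal charges and three reacting atoms in a row: C2, N8 and N6. C2 is a methylene end, bearing two hydrogens and joined by a double bond to N8. N8 carries the formal positive charge and a methyl group. N6 carries the formal negative charge and the acetyl group, whose carbonyl carbon is bonded directly to this reacting atom. The alkene `C/[CH:4]=[CH:5]/C#N` has two reacting atoms, C4 and C5, each bearing one hydrogen. C4 carries a methyl group and C5 a cyano group, and these two groups stand trans across the double bond as drawn.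

Two bonds form in this step: C2-C4 joins the methylene end to the methyl-bearing alkene carbon, and N6-C5 joins the acetyl-bearing nitrogen to the cyano-bearing alkene carbon. C2-N8 drops to a single bond, and C4-C5 drops to a single bond. The product `CC(=O)[N:6]1[C@H:5](C#N)[C@@H:4](C)[CH2:2][N:8]1C` holds a new five-membered ring in which the two nitrogens are adjacent. Its formal charges are gone: N6 is a neutral amide nitrogen, and N8 is a neutral amine nitrogen. C2 is now a ring methylene, and C4 and C5 are stereocentres, each bearing one hydrogen and its original group.

Geometries from B3LYP-D3(BJ)/def2-SVP; on them electronic energies in the gas phase, barriers from the separated molecules. The barrier of this step: 11.4 kcal/mol at M06-2X/def2-TZVP; 11.3 kcal/mol at ωB97M-V/def2-TZVP; the move, -0.1 kcal/mol. The 95 steps of its class computed alike show -0.2 kcal/mol in the median for that change, eight of ten between -0.7 kcal/mol and +0.1 kcal/mol: this step lies inside that span. A small median move, -0.2 kcal/mol: on a next step of this class computed alike allow for 0.5 kcal/mol around the barrier at M06-2X/def2-TZVP with the median added: so near the sum came to the barrier at ωB97M-V/def2-TZVP in eight of ten or more of these steps. Held against this step: the sum, 11.2 kcal/mol, lies 0.1 kcal/mol from the barrier at ωB97M-V/def2-TZVP, 11.3 kcal/mol: inside the allowance.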